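Take the bonds that have to be made and broken in this reaction, `C[B:8](C)[CH2:3][C:6](c1ccc([N+](=O)[O-])cc1)=[O:2]>>C[B:8](C)[O:2][C:6](c1ccc([N+](=O)[O-])cc1)=[CH2:3]`: which are they? As drawn, from left to right, this step is a 1,3-shift of boron from carbon to oxygen in an alpha-boryl ketone.

B8-O2 forms and B8-C3 breaks: those are the two bonds made and lost. Two further bonds change their order: C3-C6 rises to a double bond, and C6-O2 drops to a single bond.

Now look at the reactant, `C[B:8](C)[CH2:3][C:6](=[O:2])c1ccc([N+](=O)[O-])cc1`. What does boron carry? B8 bears two methyl groups and is bonded to C3, with no formal charge on it. And C3? It is a methylene carbon, with two hydrogens, bonded to B8 and to C6. C6 is the carbonyl carbon of the ketone: it has its double bond to O2, its single bond to C3, and a third bond to a six-membered carbon ring. What else stands on that ring? You find a nitro group at the ring position opposite the attachment to C6, with a formal plus charge on its nitrogen and a formal minus charge on one of its oxygens. In the reactant, O2 has one bonding partner, C6. As drawn, the ring, the nitro group and the methyl groups on boron keep all their bonds. How many atoms carry the change, then? Four: B8, C3, C6 and O2.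

Where does that leave you in the product, `[CH2:3]=[C:6]([O:2][B:8](C)C)c1ccc([N+](=O)[O-])cc1`? New in it are the B8-O2 bond and the C3-C6 double bond: O2 is now bonded to both C6 and B8, C3 is a terminal methylene carbon, and B8 bears its two methyl groups and O2.

On geometries from B3LYP-D3(BJ)/def2-SVP throughout: electronic energies in the gas phase, with barriers from the reactant at its lowest located minimum. Between M06-2X/def2-TZVP and ωB97M-V/def2-TZVP this step's barrier moves by +0.4 kcal/mol: from 9.0 kcal/mol to 9.4 kcal/mol. Eight of ten of the 41 steps of its class computed alike show a move between +0.1 kcal/mol and +1.0 kcal/mol, with a median of +0.5 kcal/mol: this step lies inside that span. The class's median move, +0.5 kcal/mol, is small: what counts on a next step of this class computed alike is the allowance: the barrier at M06-2X/def2-TZVP with the median added came within 0.5 kcal/mol of the barrier at ωB97M-V/def2-TZVP in eight of ten or more of these steps. This step's own sum, 9.5 kcal/mol, misses its barrier at ωB97M-V/def2-TZVP by 0.1 kcal/mol: within the allowance; with nothing added the two barriers lie 0.4 kcal/mol apart; this step is one of the 41 steps counted.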